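The bonds to be broken in `Br[C:7]1=[CH:2][C@@H:5](c2ccccc2)[N:6]=[N:3][CH2:4]1>>Br[C:7](/[CH:2]=[CH:5]\c1ccccc1)=[CH2:4].[N:6]#[N:3]` are C5-N6 and C4-N3. Both join the nitrogen pair N3 and N6 to carbon, and both lie in the six-membered ring of the reactant, whose atoms run C7, C2, C5, N6, N3, C4. C7 carries the bromine, C5 carries the phenyl group, and C4 is a methylene carbon. No bond between new partners forms as drawn; the remaining changes are changes of order. C5-C2 rises to a double bond, C7-C4 rises to a double bond, and C2-C7 drops to a single bond. N3-N6, a double bond on the left, stands as the triple bond of dinitrogen on the right. The ring is gone, and the open chain C4, C7, C2, C5 remains, with bromine on C7 and the phenyl group on C5. The step drawn here, read from left to right, is a retro-Diels-Alder loss of dinitrogen from a 3,6-dihydropyridazine to a diene.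

The saddle point of this step and the minima on both sides were optimised at B3LYP-D3(BJ)/def2-SVP in the gas phase; every other level here is a single point on those structures. Two questions stay open. What does each change of level do to the barrier, and how high is the barrier at each level? Energies are given in electronic energy at B3LYP-D3(BJ)/def2-SVP in the gas phase, unless something else is named, and a barrier is counted from the reactant at its lowest located minimum.

The first single point keeps the basis set of the optimisation. In electronic energy in the gas phase, the change from B3LYP-D3(BJ)/def2-SVP to B3LYP/def2-SVP//B3LYP-D3(BJ)/def2-SVP moves the barrier, counted from the reactant at its lowest located minimum, by 0.5 kcal/mol, which counts as about the same. The next one keeps the functional of the optimisation and changes the basis set. In electronic energy in the gas phase, the change from B3LYP-D3(BJ)/def2-SVP to B3LYP-D3(BJ)/6-31G(d)//B3LYP-D3(BJ)/def2-SVP lowers the barrier, counted from the reactant at its lowest located minimum, by 1.1 kcal/mol. The remaining three levels share one basis set, and each departs from the level of the optimisation in both functional and basis set. Opening this group, in electronic energy in the gas phase, the change from B3LYP-D3(BJ)/def2-SVP to M06-2X/def2-TZVP//B3LYP-D3(BJ)/def2-SVP raises the barrier, counted from the reactant at its lowest located minimum, by 2.7 kcal/mol. Next, in electronic energy in the gas phase, the change from B3LYP-D3(BJ)/def2-SVP to ωB97M-V/def2-TZVP//B3LYP-D3(BJ)/def2-SVP raises the barrier, counted from the reactant at its lowest located minimum, by 4.1 kcal/mol. Closing it, in electronic energy in the gas phase, the change from B3LYP-D3(BJ)/def2-SVP to ωB97X-D/def2-TZVP//B3LYP-D3(BJ)/def2-SVP raises the barrier, counted from the reactant at its lowest located minimum, by 4.5 kcal/mol.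

What heights belong to these shifts, in the same order of levels? Keeping the structures of the saddle point and of the minima on both sides as B3LYP-D3(BJ)/def2-SVP gave them, the barrier in electronic energy above the reactant at its lowest located minimum in the gas phase is 9.5 kcal/mol at B3LYP-D3(BJ)/def2-SVP, 10.1 kcal/mol at B3LYP/def2-SVP, 8.5 kcal/mol at B3LYP-D3(BJ)/6-31G(d), 12.2 kcal/mol at M06-2X/def2-TZVP, 13.6 kcal/mol at ωB97M-V/def2-TZVP and 14.0 kcal/mol at ωB97X-D/def2-TZVP.

What separates the two sides of the step, the ring on the left and the diene with dinitrogen on the right? The level of the optimisation yields a reaction energy of -31.2 kcal/mol in electronic energy between the separate, relaxed molecules of the two sides at B3LYP-D3(BJ)/def2-SVP in the gas phase. The single point with the same basis set yields a reaction energy of -35.8 kcal/mol in electronic energy between the separate, relaxed molecules of the two sides at B3LYP/def2-SVP//B3LYP-D3(BJ)/def2-SVP in the gas phase. The single point with the changed basis set yields a reaction energy of -30.2 kcal/mol in electronic energy between the separate, relaxed molecules of the two sides at B3LYP-D3(BJ)/6-31G(d)//B3LYP-D3(BJ)/def2-SVP in the gas phase. The group of three begins with a reaction energy of -37.5 kcal/mol in electronic energy between the separate, relaxed molecules of the two sides at M06-2X/def2-TZVP//B3LYP-D3(BJ)/def2-SVP in the gas phase. Then comes a reaction energy of -36.3 kcal/mol in electronic energy between the separate, relaxed molecules of the two sides at ωB97M-V/def2-TZVP//B3LYP-D3(BJ)/def2-SVP in the gas phase. The group closes with a reaction energy of -35.2 kcal/mol in electronic energy between the separate, relaxed molecules of the two sides at ωB97X-D/def2-TZVP//B3LYP-D3(BJ)/def2-SVP in the gas phase.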